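The structures as drawn, `Cl[C:6]1=[CH:4][C@H:3]([SiH3:5])[CH:8]=[CH:1]1>>Cl[C:6]1=[CH:1][C@@H:8]([SiH3:5])[CH:3]=[CH:4]1`, place a silyl group and a hydrogen on C3 of a five-membered carbon ring. In the reactant `[SiH3:5][C@@H:3]1[CH:8]=[CH:1][C:6](Cl)=[CH:4]1`, C3 is the one saturated ring atom, and Si5 is the silicon of its silyl group, which carries three hydrogens. The two ring neighbours of C3 are C4 and C8, each bearing one hydrogen and each standing in a double bond: C4 to C6, and C8 to C1. C1 bears one hydrogen as well. C6 carries the one substituent of the ring besides the silyl group, a chlorine atom. C6 stands two bonds from C3 by way of C4, and two bonds from C8 by way of C1. C3 and C8 are directly bonded to each other, by a single bond as drawn on both sides of the reaction. As drawn, from left to right, this step is a [1,5]-sigmatropic shift of a silyl group around a cyclopentadiene ring.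

The silyl group passes from C3 to its ring neighbour C8: Si5-C8 forms and Si5-C3 breaks. One bond to silicon is thus made and one is lost. The double bonds of the ring change places: C3-C4 rises to a double bond, C1-C6 rises to a double bond, C8-C1 drops to a single bond, and C6-C4 drops to a single bond. In the product `[SiH3:5][C@H:8]1[CH:3]=[CH:4][C:6](Cl)=[CH:1]1`, C8 is the saturated ring atom, bearing the silyl group and its own hydrogen. C3 keeps its hydrogen and now stands in a double bond to C4. The chlorine stays on C6, which is doubly bonded to C4 in the reactant and to C1 in the product. The hydrogens on C1 and C4 also stay where they are. The silyl-bearing carbon of each structure carries four different groups: silyl, hydrogen and the two ring branches. In the reactant and in the product alike, a double bond links the neighbouring ring atom to the chlorine-bearing carbon. Reactant and product have the same constitution and opposite configurations, which makes them mirror images of each other: the step turns one enantiomer into the other.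

At B3LYP-D3(BJ)/def2-SVP in the gas phase: electronic energies, counted from the minimum at the reactant end of the path; a bond's progress is the share made of its change in Wiberg bond order between the path's two ends. The barrier comes to 14.5 kcal/mol, the reaction energy to 0.0 kcal/mol. At the saddle point Si5-C8 measures 2.16 Å (bond order 0.43) and Si5-C3 measures 2.16 Å (bond order 0.43). On the mean the two forming and breaking bonds have come 50% of their way at the saddle point; the 152 steps of its class computed alike show a median of 51%, eight of ten between 49% and 54%: this step lies at the lower edge of that span, within a point of its end. Of these steps the half with a reaction energy of +1.4 kcal/mol or under has its saddle points at a median of 50%, the other half at 52%: in this class the bonds have come less far at the saddle points of the steps with the lower reaction energies; this step is of the half with the lower reaction energies. Taken class by class, 87 classes computed alike: the classes' saddle points lie at a median of 27% in the third with the most downhill median reaction energies (-107.9 kcal/mol to -31.5 kcal/mol), 39% in the middle third, 51% in the third at the uphill end (-9.5 kcal/mol to +39.7 kcal/mol); this step's class, at +1.4 kcal/mol, belongs to the last third; for related steps textbooks know this direction, the more downhill the earlier the saddle point, as the Hammond postulate. On a next step of this step's class allow for 3 points to either side of the class's median: eight of ten or more of its steps lie within that; less far the lower that next step's reaction energy.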